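`C[SiH:1](C)[O:3]/[CH:6]=[CH:5]\[CH:7]=[N:9]\c1cc(F)cc(F)c1>>C[SiH:1](C)[N:9](c1cc(F)cc(F)c1)/[CH:7]=[CH:5]\[CH:6]=[O:3]`

`C[SiH:1](C)[O:3]/[CH:6]=[CH:5]\[CH:7]=[N:9]\c1ccccc1>>C[SiH:1](C)[N:9](c1ccccc1)/[CH:7]=[CH:5]\[CH:6]=[O:3]`

Taken from left to right as drawn, the one reaction is a 1,5-shift of a silyl group from oxygen to nitrogen and so is the other.

Only one thing differs between the two structures: the aryl group on N9. The 3,5-difluorophenyl member has fluorine atoms on both meta ring carbons, where the phenyl member has hydrogen atoms. In each member the ring is attached to N9 through one ring carbon, and the meta positions are counted from that carbon. Atom labels and bond changes are identical in the two members, written once here.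

Left-hand side: Si1 carries two methyl groups and a hydrogen and is bonded to O3. From O3 a chain runs through C6, C5 and C7 to N9, with one double bond at C5-C6 and another at N9-C7.

Right-hand side: N9 carries Si1, C7 and the aryl group, and O3 is bonded to C6 alone.

Bond changes: N9-Si1 forms and O3-Si1 breaks. C6-O3 rises to a double bond, and C7-C5 rises to a double bond. C5-C6 drops to a single bond, and N9-C7 drops to a single bond.

Where the changed group sits: on N9 on both sides, so it is bonded directly to an atom whose bonds change. The two fluorine atoms of the 3,5-difluorophenyl member are further off, with ring carbons between them and N9.

Either member's reaction energy is a difference between the reactant and the product, each at its lowest located minimum: right-hand side less left-hand side; in the solvent model no structure is relaxed again: reactants and products stand as optimised in the gas phase; lower means more negative or less positive, and a lower member is named only where the two differ by more than 1.0 kcal/mol; neither the kind of energy nor the level changes: each number is an electronic reaction energy at B3LYP-D3(BJ)/def2-SVP.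

Taken in the gas phase, the reaction energy is 3.0 kcal/mol in the 3,5-difluorophenyl member's case and 1.7 kcal/mol in the phenyl member's, so that the phenyl member lies 1.3 kcal/mol lower.

For the reaction energy in a conductor-like polarizable continuum model of toluene the calculation returns 2.6 kcal/mol for the 3,5-difluorophenyl member and 1.1 kcal/mol for the phenyl member: the phenyl member is lower in reaction energy by 1.5 kcal/mol.

The difference, the phenyl member's reaction energy less the 3,5-difluorophenyl member's, is what a formal exchange would cost or give: the phenyl member's reaction forwards together with the 3,5-difluorophenyl member's backwards.

Putting the conductor-like model of toluene in place of the gas phase shifts the 3,5-difluorophenyl member's reaction energy by -0.4 kcal/mol and the phenyl member's by -0.6 kcal/mol; that takes the difference from -1.3 kcal/mol to -1.5 kcal/mol: a change of 0.2 kcal/mol.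

Within the class (32 counted pairs from 35 reactions), one reaction energy shifts by 0.6 kcal/mol and a pair's difference by 0.3 kcal/mol (median sizes); in eight pairs out of ten the difference changes by 0.6 kcal/mol at most; ranking is possible in the gas phase for 20 pairs: in the conductor-like model of toluene the ranking comes out the same in 19, opposite in none, too close to call in 1; this pair was itself counted.

Looking ahead to the next pair of this class, the difference in the gas phase serves as the estimate in the conductor-like model of toluene, to within 0.6 kcal/mol eight times out of ten; of the 20 ranked pairs the ranking survives in 19; the 0.3 kcal/mol of a difference compares with 0.6 kcal/mol for a reaction energy on its own: at least double; whether the continuum model is right in itself, these counts do not say.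

Held against that rule, this pair's difference changes by 0.2 kcal/mol, within the rule's 0.6 kcal/mol; and the phenyl member keeps the lower reaction energy from the gas phase to the conductor-like model of toluene.

How often such an estimate holds was counted on some computed cases of the class; for further cases it may hold less often.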